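A ring of six atoms carries the change at the saddle point of this step, a ring in the chair shape, and the drawn structures name its members: `COC[C:6](=[CH2:2])[CH2:5][O:9][C:8](C)=[S:1]>>COC[C:6]([CH2:2][S:1][C:8](C)=[O:9])=[CH2:5]`

Walk round it on the left-hand side. C5 carries O9, O9 is bonded to C8, and C8 holds S1 by a double bond. C5 is also bonded to C6, which holds C2 by a double bond. C8 bears a methyl group, and C6 bears a methoxymethyl group. S1 and C2 are the two ends of the chain that meet.

The step drawn here, read from left to right, is a [3,3] rearrangement of an O-allylic thiono compound to the S-allylic thiolo compound, drawn as one step.

Which bonds change? S1-C2 forms and O9-C5 breaks. C8-O9 rises to a double bond, and S1-C8 drops to a single bond. C5-C6 rises to a double bond, and C6-C2 drops to a single bond.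

Where was the saddle point found? The saddle point and the minima on both sides were optimised at B3LYP-D3(BJ)/def2-SVP, and each further level is a single point on those geometries. Two questions stay open. How high is the barrier at each level, and how far does that number differ from one level to another?

Unless something else is named, barriers are counted from the reactant at its lowest located minimum and given in electronic energy, in the gas phase, at B3LYP-D3(BJ)/def2-SVP.

What does each change of level do to the barrier? Take the level that differs from the geometry's own in its basis set alone. Set against B3LYP-D3(BJ)/def2-SVP, B3LYP-D3(BJ)/def2-TZVP//B3LYP-D3(BJ)/def2-SVP lowers the barrier, counted from the reactant at its lowest located minimum, by 2.0 kcal/mol; both barriers are in electronic energy in the gas phase.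

Now take a level that keeps the basis set of the geometry and carries another functional. Set against B3LYP-D3(BJ)/def2-SVP, PBE0-D3(BJ)/def2-SVP//B3LYP-D3(BJ)/def2-SVP raises the barrier, counted from the reactant at its lowest located minimum, by 2.6 kcal/mol; both barriers are in electronic energy in the gas phase.

The remaining three levels share a single functional, each with its own basis set. Taking them one after another, set against B3LYP-D3(BJ)/def2-SVP, ωB97X-D/6-311+G(d,p)//B3LYP-D3(BJ)/def2-SVP raises the barrier, counted from the reactant at its lowest located minimum, by 3.4 kcal/mol; both barriers are in electronic energy in the gas phase. With the second of them, set against B3LYP-D3(BJ)/def2-SVP, ωB97X-D/def2-SVP//B3LYP-D3(BJ)/def2-SVP raises the barrier, counted from the reactant at its lowest located minimum, by 5.9 kcal/mol; both barriers are in electronic energy in the gas phase. And for the third, set against B3LYP-D3(BJ)/def2-SVP, ωB97X-D/def2-TZVP//B3LYP-D3(BJ)/def2-SVP raises the barrier, counted from the reactant at its lowest located minimum, by 4.2 kcal/mol; both barriers are in electronic energy in the gas phase.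

How high, then, is the barrier itself at each level? Taken in the same order, one set of structures, the saddle point and the minima on both sides as optimised at B3LYP-D3(BJ)/def2-SVP, gives a barrier in electronic energy above the reactant at its lowest located minimum in the gas phase of 29.7 kcal/mol at B3LYP-D3(BJ)/def2-SVP, 27.7 kcal/mol at B3LYP-D3(BJ)/def2-TZVP, 32.3 kcal/mol at PBE0-D3(BJ)/def2-SVP, 33.1 kcal/mol at ωB97X-D/6-311+G(d,p), 35.6 kcal/mol at ωB97X-D/def2-SVP and 33.9 kcal/mol at ωB97X-D/def2-TZVP.

What lies between the two ends of the step, the reactant and the product? The calculation puts the step at a reaction energy that comes to -11.7 kcal/mol between the reactant and the product, each at its lowest located minimum, in electronic energy at B3LYP-D3(BJ)/def2-SVP in the gas phase. The level with the other basis set brings a reaction energy that comes to -14.7 kcal/mol between the reactant and the product, each at its lowest located minimum, in electronic energy at B3LYP-D3(BJ)/def2-TZVP//B3LYP-D3(BJ)/def2-SVP in the gas phase. The next level in the order brings a reaction energy that comes to -12.4 kcal/mol between the reactant and the product, each at its lowest located minimum, in electronic energy at PBE0-D3(BJ)/def2-SVP//B3LYP-D3(BJ)/def2-SVP in the gas phase. After it stands a reaction energy that comes to -14.2 kcal/mol between the reactant and the product, each at its lowest located minimum, in electronic energy at ωB97X-D/6-311+G(d,p)//B3LYP-D3(BJ)/def2-SVP in the gas phase. Then comes a reaction energy that comes to -11.6 kcal/mol between the reactant and the product, each at its lowest located minimum, in electronic energy at ωB97X-D/def2-SVP//B3LYP-D3(BJ)/def2-SVP in the gas phase. And the last level in the order brings a reaction energy that comes to -14.5 kcal/mol between the reactant and the product, each at its lowest located minimum, in electronic energy at ωB97X-D/def2-TZVP//B3LYP-D3(BJ)/def2-SVP in the gas phase.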